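`CC(=O)c1cc[n:9]cc1.C[S+:8](C)[CH3:7]`

A synthetic chemist looks first at what sits where on the drawing. One partner is a six-membered ring with a single nitrogen, N9, and an acetyl group on the ring carbon straight across from it. N9 carries no substituent as drawn, and each of its two ring neighbours is a plain ring carbon bearing one hydrogen. The other partner is a sulfur atom, S8, with three methyl groups and a formal positive charge. The three methyl groups are alike as drawn, and the labels pick out the carbon of one of them as C7.

Written out with its labels, the step is `CC(=O)c1cc[n:9]cc1.C[S+:8](C)[CH3:7]>>CC(=O)c1cc[n+:9]([CH3:7])cc1.C[S:8]C`. As drawn, from left to right, this step is a bimolecular transfer of an alkyl group from an onium salt to an azine.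

Two bonds are involved: N9-C7 forms and C7-S8 breaks. On the left, C7 has its three hydrogens and its bond to S8. On the right, C7 has the same three hydrogens and a bond to N9. The formal positive charge stands on S8 on the left and on N9 on the right, and S8 ends up neutral with its two remaining methyl groups. The ring and the acetyl group keep all their connections as drawn.

As a convention for what comes, energies are given in electronic energy at B3LYP-D3(BJ)/ma-def2-SVP (with p functions on hydrogen) in a conductor-like polarizable continuum model of acetonitrile, unless something else is named, and a barrier is counted from the complex of the two partners; the geometries were optimised in that medium too. Lengths come here with their bond orders, and bond orders are Wiberg bond orders in the IAO basis. Along the path the bonds change in one stage.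

Start on the reactant side and look at C7 with its two neighbours, N9 and S8. At 5% of the stretch of the path in which the bonds change the electronic energy at B3LYP-D3(BJ)/ma-def2-SVP (with p functions on hydrogen) in a conductor-like polarizable continuum model of acetonitrile is 9.4 kcal/mol above the complex of the two partners, with N9-C7 at 2.44 Å (bond order 0.06), C7-S8 at 1.90 Å (0.91).

Where does the transition state lie? The transition state lies at 47% of the stretch of the path in which the bonds change.

How high is that pass for the two partners? The calculation puts it at a 21.8 kcal/mol barrier in electronic energy above the complex of the two partners at B3LYP-D3(BJ)/ma-def2-SVP (with p functions on hydrogen) in a conductor-like polarizable continuum model of acetonitrile. The second figure for the same transition state is a 27.9 kcal/mol barrier in electronic energy above the complex of the two partners at ωB97M-V/def2-TZVP//B3LYP-D3(BJ)/ma-def2-SVP (with p functions on hydrogen) in a conductor-like polarizable continuum model of acetonitrile.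

How far have the two bonds on C7 changed at that point? The two forming and breaking bonds have made 44% of their change in bond order at the transition state, on average: by that measure (under 40% early, over 60% late) it is central; where it lies on the way, in per cent of the stretch, is another measure.

Then look again at N9-C7 and C7-S8 on the product side of the pass. At 77% of the stretch of the path in which the bonds change the electronic energy at B3LYP-D3(BJ)/ma-def2-SVP (with p functions on hydrogen) in a conductor-like polarizable continuum model of acetonitrile is 11.3 kcal/mol above the complex of the two partners, with N9-C7 at 1.76 Å (bond order 0.73), C7-S8 at 2.61 Å (0.15).

The point at 77% of that stretch is not the path's end: its energy stands 20.1 kcal/mol above the minimum at the product end of the path. The calculation closes the step with a reaction energy in electronic energy between the minima at the two ends of the path at B3LYP-D3(BJ)/ma-def2-SVP (with p functions on hydrogen) in a conductor-like polarizable continuum model of acetonitrile that comes to -8.8 kcal/mol.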